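Begin with me at the reactant end of the path, before any bond has started to change. Here is the whole reaction, with the reacting atoms labelled: `COC(OC)/[CH:9]=[CH:6]\[CH:2]=[CH:1]/[CH:3]=[C:5]=O>>COC(OC)[C@@H:9]1[CH:6]=[CH:2][CH:1]=[CH:3][C:5]1=O`. The step drawn here, read from left to right, is a six-electron ring closure of a dienylketene to a cyclohexa-2,4-dienone.

What are you looking at on the left? You see an open chain of six carbons, running C9, C6, C2, C1, C3, C5. C9 and C6 share a double bond, C2 and C1 share another, and C3 and C5 share a third. C5 also carries a double bond to oxygen, and C3, C5 and that oxygen form the ketene end of the chain. Single bonds link C6 to C2 and C1 to C3.

What sits on the two ends of the chain? C5 bears the oxygen and has C3 as its one carbon neighbour. C9 bears one hydrogen and a carbon substituent, and that substituent carbon holds two methoxy groups and one hydrogen. C6, C2, C1 and C3 each carry one hydrogen and no other group.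

And on the right? The product is a ring of six carbons with a ketone in it.

Which bond is new? C5-C9 forms and joins the two ends of the chain, and it is the one new bond of the step. The remaining changes are changes of bond order along the chain. C3-C1 rises to a double bond, and C2-C6 rises to a double bond. C5-C3 drops to a single bond, C1-C2 drops to a single bond, and C6-C9 drops to a single bond.

Now walk around the product. C9 is a saturated ring carbon, bonded to C5, C6, its hydrogen and the carbon with the two methoxy groups. C5 is the ring carbonyl carbon, with its oxygen still attached, and it stands between C3 and C9. The substituent therefore sits on a ring atom right next to the carbonyl carbon.

Where between this chain and this ring does the saddle point lie, how does that go with the energy of the step, and does this step go with its class?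

Energies are electronic, at B3LYP-D3(BJ)/def2-SVP in the gas phase, counted from the minimum at the reactant end of the path; how far a bond has come means the share made of its change in Wiberg bond order between the path's two ends. 13.2 kcal/mol is the barrier, -28.9 kcal/mol the reaction energy. At the saddle point C5-C9 measures 2.24 Å (bond order 0.28). The forming bond has come 29% of its way at the saddle point; the 138 steps of its class computed alike show a median of 27%, eight of ten between 25% and 29%: this step lies at the upper edge of that span, within a point of its end. Up to a reaction energy of -29.2 kcal/mol, their median, these steps make up the more downhill half, with saddle points at a median of 25%; the other half at 28%: in this class the bonds have come less far at the saddle points of the more downhill steps; this step is of the less downhill half. Its class beside two others computed alike, in the order of their median reaction energies; each gives that median and the median of how far the bonds have come at the saddle points: 65 steps of the kind a 1,5-electrocyclisation of a C-vinyl nitrile ylide: -42.9 kcal/mol, 25%; this step's own class, 138 steps: -29.2 kcal/mol, 27%; 151 steps of the kind a 1,3-silyl shift of an allylsilane: +4.1 kcal/mol, 51%. Eight of ten or more of the steps of this step's class keep within 2 points of its median; allow for as much on a next step of the class; less far the more downhill that next step is.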